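In `CC[N:5]=[N+:3]=[N-:7].COC(=O)C[C:2]#[CH:6]>>CC[n:5]1[n:3][n:7][c:2](CC(=O)OC)[cH:6]1`, which bonds have to be made, and which have to be broken?

As drawn, from left to right, this step is a 1,3-dipolar cycloaddition of an azide to an alkyne.

Two bonds have to be made, N5-C6 and N7-C2, and none has to be broken. Let us go through the drawing patiently, one molecule at a time. The azide `CC[N:5]=[N+:3]=[N-:7]` is ethyl azide, with a chain of three nitrogens: N5, N3 and N7. N5 carries the ethyl group, N3 in the middle carries the formal positive charge, and N7 at the end carries the formal negative charge and has no substituent. The alkyne `[CH:6]#[C:2]CC(=O)OC` is also a methyl ester. Its terminal carbon, C6, carries one hydrogen, and its inner alkyne carbon, C2, carries a methylene group that leads on to the ester group. The product `CC[n:5]1[cH:6][c:2](CC(=O)OC)[n:7][n:3]1` is a triazole with no formal charge, and its ring of five atoms reads N5, N3, N7, C2, C6 and back to N5. C6-C2, drawn triple in the alkyne, and N5-N3 and N3-N7, drawn double in the azide, are ring bonds of the triazole.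

Nothing was optimised in a solvent model: the gas-phase geometries are kept, and the energy in such a model is computed on them as they are; the zero of every barrier is the separated molecules; barriers are told in electronic energy, at B3LYP-D3(BJ)/def2-SVP. For this step the calculation gives a barrier of 16.4 kcal/mol in a conductor-like polarizable continuum model of acetonitrile and of 15.3 kcal/mol in the SMD (solvation model based on density) continuum model of acetonitrile: the change of model shifts the barrier by -1.1 kcal/mol. In the class as counted, 465 steps, eight of ten shifts lie from -1.3 kcal/mol to -0.8 kcal/mol, around a median of -1.1 kcal/mol; this step is one of the counted; it lies within that span. As for a further step of this class, the barrier in the SMD model of acetonitrile is estimated as the one in the conductor-like model of acetonitrile less 1.1 kcal/mol, the margin being 0.3 kcal/mol, the span's greatest distance from the median; the margin speaks of the shift alone and leaves open whether either model is right. Put to this step, the rule gives 16.4 kcal/mol less 1.1 kcal/mol, or 15.3 kcal/mol: to the tenth the barrier computed in the SMD model of acetonitrile; the barrier in the conductor-like model of acetonitrile, left as it is, lies 1.1 kcal/mol from the value computed in the SMD model of acetonitrile.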